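What stands on the reacting atoms? In `[CH:6]#[N+:7][CH2-:3]` the carbon C3 is a methylene end with a formal negative charge, N7 carries the formal positive charge, and C6 is a methine carbon drawn with a triple bond to N7. In `C[C:1](C)=[CH2:2]` the carbon C1 carries two methyl groups, while C2 is a methylene end.

Which bonds must change to reach `C[C:1]1(C)[CH2:3][N:7]=[CH:6][CH2:2]1`? C6-C2 forms and C3-C1 forms. The product as drawn is a five-membered ring with a double bond between nitrogen and carbon, and its ring carbon with the two methyl groups has four carbon neighbours.

How high would the barrier be, judged from the structures alone? The forecaster reasoned that this kind of dipole is among the most reactive ones and that its linear frame should have to bend only slightly on the way up. The forecaster thought that the two methyl groups weaken the interaction in which the dipole acts as the nucleophile. It reasoned that building a carbon with four carbon neighbours should add some cost on approach. The barrier was therefore expected to lie a little above that of an alkene without substituents.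

And the reaction energy? The forecaster argued that two pi bonds are traded for two new sigma bonds and that the charge separation of the dipole should be discharged. The forecaster judged that the ring and its two methyl groups cost nothing worth counting, so a very large release of energy was expected.

A convention is needed before any energy: energies are given in electronic energy at ωB97M-V/def2-TZVP//B3LYP-D3(BJ)/def2-SVP in the gas phase, unless something else is named, and a barrier is counted from the separated molecules.

What does the saddle point cost? The calculation finds a barrier of 11.5 kcal/mol in electronic energy above the separated molecules at ωB97M-V/def2-TZVP//B3LYP-D3(BJ)/def2-SVP in the gas phase. The blind forecast of 9.0 kcal/mol for the barrier in electronic energy above the separated molecules at ωB97M-V/def2-TZVP//B3LYP-D3(BJ)/def2-SVP in the gas phase lies 2.5 kcal/mol under the calculated value.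

Where does the product lie? The ring closure comes with a reaction energy of -74.6 kcal/mol in electronic energy between the separate, relaxed molecules of the two sides at ωB97M-V/def2-TZVP//B3LYP-D3(BJ)/def2-SVP in the gas phase. On this quantity, the blind forecast of -70.0 kcal/mol for the reaction energy in electronic energy between the separate, relaxed molecules of the two sides at ωB97M-V/def2-TZVP//B3LYP-D3(BJ)/def2-SVP in the gas phase lies 4.6 kcal/mol over the calculated value.

What do other levels make of the same geometries? Set side by side, on the geometries optimised at B3LYP-D3(BJ)/def2-SVP, the saddle point's and those of the minima on both sides, the barrier in electronic energy above the separated molecules in the gas phase comes to 8.6 kcal/mol at B3LYP-D3(BJ)/def2-SVP, 11.6 kcal/mol at M06-2X/def2-TZVP, 7.7 kcal/mol at PBE0-D3(BJ)/def2-SVP, 11.3 kcal/mol at ωB97X-D/6-311+G(d,p) and 11.5 kcal/mol at ωB97M-V/def2-TZVP.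

How does each stand against the geometry's own level? In electronic energy in the gas phase, the change from B3LYP-D3(BJ)/def2-SVP to M06-2X/def2-TZVP//B3LYP-D3(BJ)/def2-SVP raises the barrier, counted from the separated molecules, by 3.0 kcal/mol. In electronic energy in the gas phase, the change from B3LYP-D3(BJ)/def2-SVP to ωB97X-D/6-311+G(d,p)//B3LYP-D3(BJ)/def2-SVP raises the barrier, counted from the separated molecules, by 2.7 kcal/mol. In electronic energy in the gas phase, the change from B3LYP-D3(BJ)/def2-SVP to PBE0-D3(BJ)/def2-SVP//B3LYP-D3(BJ)/def2-SVP moves the barrier, counted from the separated molecules, by 0.9 kcal/mol, which counts as about the same.

What does a surrounding medium do to the barrier? For acetonitrile, going from the gas phase to a conductor-like polarizable continuum model of acetonitrile at B3LYP-D3(BJ)/def2-SVP, in electronic energy, raises the barrier, counted from the separated molecules, by 2.4 kcal/mol. With the other model of the same solvent, going from the gas phase to the SMD (solvation model based on density) continuum model of acetonitrile at B3LYP-D3(BJ)/def2-SVP, in electronic energy, raises the barrier, counted from the separated molecules, by 2.0 kcal/mol. For toluene, going from the gas phase to a conductor-like polarizable continuum model of toluene at B3LYP-D3(BJ)/def2-SVP, in electronic energy, raises the barrier, counted from the separated molecules, by 1.4 kcal/mol. Going from the gas phase to the SMD (solvation model based on density) continuum model of toluene at B3LYP-D3(BJ)/def2-SVP, in electronic energy, moves the barrier, counted from the separated molecules, by 1.0 kcal/mol, which counts as about the same.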